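`Br[C:4]#[N+:9][O-:1].C=CC(=O)[CH:7]=[CH2:6]>>C=CC(=O)[C@@H:7]1[O:1][N:9]=[C:4](Br)[CH2:6]1`

`[CH:4]#[N+:9][O-:1].C=CC(=O)[CH:7]=[CH2:6]>>C=CC(=O)[C@H:7]1[O:1][N:9]=[CH:4][CH2:6]1`

The two reactions shown share their class: either one, taken from left to right as drawn, is a 1,3-dipolar cycloaddition of a nitrile oxide to an alkene.

The bromo member and the hydrogen member start from the same ketone, a carbonyl carbon carrying two vinyl groups. In one of those vinyl groups, C6 is the terminal carbon and C7 is the carbon joined to the carbonyl. On the left-hand side of each reaction stand two separate molecules, this ketone and a nitrile oxide, whose chain runs C4, N9, O1, with a triple bond C4-N9, a positive charge on N9 and a negative charge on O1. On the right-hand side stands one molecule, with a five-membered ring of C7, O1, N9, C4 and C6. The right-hand side has two bonds that the left-hand side lacks: C4-C6 and O1-C7. No pair of atoms loses its bond. C4-N9 drops to a double bond, C6-C7 drops to a single bond, and the two formal charges are gone. The one group that is changed sits on C4: the bromo member carries a bromine atom there, the hydrogen member a hydrogen atom. On each side that group stands directly on C4, an atom whose bonds change: on the left-hand side at the carbon end of the nitrile oxide, on the right-hand side on the ring carbon double-bonded to N9 and joined to C6.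

Reactants and products keep the structures optimised at B3LYP-D3(BJ)/def2-SVP, at whichever level their energy is computed; lower means more negative or less positive, and a lower member is named only where the two differ by more than 1.0 kcal/mol; for both members the reaction energy is taken between the separate, relaxed molecules of the two sides, right-hand side less left-hand side; only the level changes; the reaction energies stay electronic and in the gas phase.

The reaction energies at B3LYP-D3(BJ)/def2-SVP are -50.0 kcal/mol (the bromo member) and -42.5 kcal/mol (the hydrogen member): a difference of 7.5 kcal/mol, and the bromo member lies lower.

Taken at B3LYP-D3(BJ)/def2-TZVP, the reaction energy is -46.9 kcal/mol in the bromo member's case and -39.0 kcal/mol in the hydrogen member's, so that the bromo member lies 7.9 kcal/mol lower.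

Run the hydrogen member's reaction forwards and the bromo member's backwards, on paper: the energy of that exchange is the hydrogen member's reaction energy less the bromo member's.

The shifts from B3LYP-D3(BJ)/def2-SVP to B3LYP-D3(BJ)/def2-TZVP are +3.1 kcal/mol (the bromo member) and +3.5 kcal/mol (the hydrogen member); that takes the difference from +7.5 kcal/mol to +7.9 kcal/mol: a change of 0.4 kcal/mol.

The count for this class covers 865 pairs built from 961 reactions: a reaction energy shifts by 4.4 kcal/mol in the median, a difference by 0.5 kcal/mol (sizes only); eight in ten differences change by 0.9 kcal/mol at most; a lower member can be named at B3LYP-D3(BJ)/def2-SVP in 624 pairs: at B3LYP-D3(BJ)/def2-TZVP the same member is lower in 541, the other in none, and the call is too close in 83; this pair was itself counted.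

In the case of one more pair from this class, the difference at B3LYP-D3(BJ)/def2-SVP serves as the estimate at B3LYP-D3(BJ)/def2-TZVP, to within 0.9 kcal/mol eight times out of ten; the ranking is kept in 541 of 624 ranked pairs; one reaction energy alone shifts by 4.4 kcal/mol in the median, at least double the 0.5 kcal/mol of a difference; the accuracy of either level is not what these counts test.

For this pair the rule is off by 0.4 kcal/mol, a miss within the 0.9 kcal/mol that covers eight pairs in ten; and the bromo member keeps the lower reaction energy from B3LYP-D3(BJ)/def2-SVP to B3LYP-D3(BJ)/def2-TZVP.

How often such an estimate holds was counted on some computed cases of the class; for further cases it may hold less often.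

On the same geometries the more reliable ωB97M-V/def2-TZVP gives reaction energies of -57.5 kcal/mol for the bromo member and -49.0 kcal/mol for the hydrogen member.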